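`[H]/N=[C:1]1\[C:4](=O)[NH:7][CH:6]1O`

I start with what both reactions share. Each reactant is a ring of four atoms: C1, C4, N7 and C6. C1 carries an exocyclic imine nitrogen, C4 is a carbonyl carbon, N7 has one hydrogen. In both, the ring splits into two fragments. C6-C1 breaks. N7-C4 breaks. One fragment keeps C1 and C4, whose link rises to a double bond, and is `N=C=C=O` in both cases. The other keeps C6 and N7, and there the C6-N7 link rises to a double bond.

Now the one change. It sits on C6, an atom that gives up a bond. I write the hydroxy member as `[H]/N=[C:1]1\[C:4](=O)[NH:7][CH:6]1O` and the hydrogen member as `[H]/N=[C:1]1\[C:4](=O)[NH:7][CH2:6]1`. A hydroxy group stands where a hydrogen stood. Nothing apart from that is touched.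

What do I want to know? How high is each barrier? What happens to the bond at C6 itself at the saddle point? What happens to the bond across the ring?

Energies need a convention: unless something else is named, an energy here is an electronic energy at ωB97M-V/def2-TZVP on geometries from B3LYP-D3(BJ)/def2-SVP in the gas phase, and a barrier is counted from the minimum at the reactant end of the path. In the calculation, from the hydrogen member to the hydroxy member the barrier in electronic energy above the minimum at the reactant end of the path at ωB97M-V/def2-TZVP//B3LYP-D3(BJ)/def2-SVP in the gas phase goes down by 10.2 kcal/mol, from 78.3 kcal/mol to 68.1 kcal/mol.

I move to the saddle points. In each, the reacting atoms form a ring of four atoms. As for its place along the path, the transition state is late in both members.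

The group stands on C6. I ask about C6-C1 next. For its length, C6-C1 at the transition state of the hydrogen member, 2.26 Å, is shorter than that bond at the transition state of the hydroxy member, 2.38 Å. How far has its bond order gone? A word on terms: bond orders are Wiberg bond orders in the IAO basis, at B3LYP-D3(BJ)/def2-SVP. By that count, the share of its change in bond order that C6-C1 has made at the transition state of the hydrogen member, 74%, and that at the transition state of the hydroxy member, 79%, are about the same.

Now the other breaking bond, N7-C4. N7 is the ring neighbour of C6. The optimised structures say that N7-C4 at the transition state of the hydrogen member, 2.09 Å, is longer than that bond at the transition state of the hydroxy member, 1.88 Å. In bond order, the share of its change in bond order that N7-C4 has made at the transition state of the hydrogen member, 80%, is larger than that at the transition state of the hydroxy member, 66%.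

Where does each step end? The imine fragment is `[H]/N=C/O` for the hydroxy member and `C=N` for the hydrogen member. At the ends of the paths, the reaction energy in electronic energy between the minima at the two ends of the path at ωB97M-V/def2-TZVP//B3LYP-D3(BJ)/def2-SVP in the gas phase for the hydroxy member, 52.4 kcal/mol, is lower than that for the hydrogen member, 67.3 kcal/mol.

And which distance at the transition state goes with the barrier in this pair?

In this pair the lower barrier in electronic energy above the minimum at the reactant end of the path at ωB97M-V/def2-TZVP//B3LYP-D3(BJ)/def2-SVP in the gas phase goes with the shorter N7-C4 distance at the transition state.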